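Let us put the step on the board as drawn: `Cc1ccc(S(=O)(=O)NC(=O)N(C[CH:9]=[CH2:3])c2c(C)cc(Cl)c(Cl)[c:5]2)cc1>>Cc1ccc(S(=O)(=O)NC(=O)N2C[CH:9][CH2:3][c:5]3c(Cl)c(Cl)cc(C)c32)cc1`. We look at C5 and its surroundings. C5 is a ring carbon of the aryl group, it carries the open valence, and it bears no hydrogen. One of its ring neighbours bears a chlorine atom, and the other bears the nitrogen. That nitrogen holds two further groups: the allyl group, and a carbonyl group joined to a sulfonamide nitrogen with its methyl-substituted benzene ring. In the allyl group, C9 is the inner alkene carbon, and C3 is the terminal methylene carbon. On the right of the drawing, C3 is bonded to C5, and C9 carries the open valence.

The change drawn is a closure of a six-membered ring by an aryl radical on an allyl group. We read off two changes: C3-C5 is the new bond, and C3-C9 turns into a single bond. What lengths do these two bonds have at the transition state, and how high is that point?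

Let us take the lengths. The drawn double bond on the left appears with a C3-C9 length of 1.32 Å at the start of the path. At the saddle point, the calculation yields C3-C5 of length 2.36 Å in the transition state, alongside C3-C9 at 1.34 Å at the saddle point. On the right of the drawing, the optimised structure has a C3-C5 separation of 1.51 Å at the product end of the path, together with C3-C9 measuring 1.49 Å at the end of the path.

Now for the energies: gas-phase electronic energy is meant, measured from the reactant-side minimum. The energies and geometries were produced by the neural network potential OrbMol v2. For this ring closure, the computation finds a barrier of 2.6 kcal/mol. And where does the step finish? Weighing the two sides against each other, we arrive at a -40.7 kcal/mol reaction energy between the path's two minima. The path began from one starting conformer. The potential approximates ωB97M-V/def2-TZVPD.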